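Bonds to make and break, with the atom labels of the drawing: `CC[C:5](=[O:8])[N-:1][N+:7]#[C:2]c1ccccc1>>CC[c:5]1[o:8][c:2](-c2ccccc2)[n:7][n:1]1`. The step drawn here, read from left to right, is a ring closure of an N-acyl nitrile imine to a 1,3,4-oxadiazole. C2-O8 forms, and it is the one new bond; no bond breaks. In the reactant, C5 carries the ethyl group, a double bond to O8 and a single bond to N1. N1 bears the formal negative charge and is joined to N7, which bears the formal positive charge. N7 is triple-bonded to C2, and C2 carries the phenyl group. O8 has one bonded partner in the reactant, C5, and two in the product, C5 and C2. C2 has two partners in the reactant, N7 and a phenyl carbon, and three in the product. With the new bond in place, C5-O8 drops to a single bond, and N1-C5 rises to a double bond in the product as drawn with alternating bonds. C2-N7 goes from a triple to a double bond. The product is neutral, with no formal charges. Its ring has five atoms, C5, O8, C2, N7 and N1, with the oxygen between the two carbons and the two nitrogens as neighbours. The geometries are those optimised in the gas phase, and a solvent model enters by single-point energies on them; as its zero a barrier has the reactant at its lowest located minimum; every barrier here is an electronic energy at B3LYP-D3(BJ)/def2-SVP. In the gas phase this step's barrier is 6.5 kcal/mol; in a conductor-like polarizable continuum model of acetonitrile it is 7.7 kcal/mol: a change of +1.2 kcal/mol. Looking at all 134 counted steps of this class, a median shift of +1.5 kcal/mol is found, and a span of +0.6 kcal/mol to +1.9 kcal/mol for eight of ten; this step, itself counted, lies within that span. For a further step that belongs to this class, the estimate of the barrier in the conductor-like model of acetonitrile is the value in the gas phase plus 1.5 kcal/mol, plus or minus 0.9 kcal/mol, the farthest that the span runs from its median; the margin is as wide as the shift scatters in the class and says nothing of a model's accuracy; the margin of this class is larger than half of its median shift (0.9 kcal/mol against 1.5 kcal/mol): in eight of ten counted steps the barrier shifts the same way, by +0.6 kcal/mol at one end and +1.9 kcal/mol at the other. With this step's own numbers the rule reads 6.5 kcal/mol plus 1.5 kcal/mol, or 8.0 kcal/mol; the calculation in the conductor-like model of acetonitrile gives 7.7 kcal/mol; the gap, 0.3 kcal/mol, lies inside the margin; the barrier in the gas phase, left as it is, lies 1.2 kcal/mol from the value computed in the conductor-like model of acetonitrile.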